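In `C[C:8](C)=[C:4]([C:9](=O)CN)[NH2:3]>>C[C:8](C)([C:9](=O)CN)[C-:4]=[NH2+:3]`, the bond to make is C9-C8 and the bond to break is C9-C4. A class means here the same pattern of bonds that form, break or change their order, between the same elements; its members are steps of two public data sets, computed anew.

What are you looking at on the left? An enamine and a ketone in one molecule. C4 and C8 are joined by a double bond. C8 bears two methyl groups and no hydrogen. C4 bears an amino group, with N3 as its nitrogen, and also the carbonyl carbon C9. Besides its oxygen, C9 carries a methylene group that ends in a second amino group, and you can see that both stay as drawn on the right.

What happens to C9, then? It keeps its oxygen and its aminomethyl arm, and the whole acyl group passes from C4 to the neighbouring C8. Two further bonds change their order in the same step: C4-C8 drops to a single bond, and C4-N3 rises to a double bond.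

Which atoms make up the ring at the saddle point? Three of the four labelled atoms, C4, C8 and C9, form a ring there, and C4-N3 lies outside it.

And what is new in the product? C8 now bears four carbons: its two methyl groups, C9 and C4. C4 is bonded to C8 and N3 alone and bears a formal negative charge. N3 keeps its two hydrogens and bears a formal positive charge. Is the molecule charged overall? No: the two formal charges stand on neighbouring atoms, and the whole is neutral.

How high is the barrier to this shift?

Barriers from the minimum at the reactant end of the path, in electronic energy, in the gas phase, on geometries optimised at B3LYP-D3(BJ)/def2-SVP. 60.2 kcal/mol at B3LYP/def2-SVP, 59.4 kcal/mol at B3LYP-D3(BJ)/def2-SVP: this step's barrier moves by -0.8 kcal/mol between the two. Among the 116 steps of its class computed alike the median move is -0.1 kcal/mol; between -0.6 kcal/mol and +0.3 kcal/mol lie eight of ten: this step lies under the lower end of that span. Between B3LYP/def2-SVP and B3LYP-D3(BJ)/def2-SVP the class's median move is small, -0.1 kcal/mol: on a next step of this class computed alike it is the allowance that counts: 0.5 kcal/mol around the barrier at B3LYP/def2-SVP with the median added, as in eight of ten or more of these steps. This step's own sum, 60.1 kcal/mol, misses its barrier at B3LYP-D3(BJ)/def2-SVP by 0.7 kcal/mol: more than the allowance; with nothing added the two barriers lie 0.8 kcal/mol apart; this step is one of the 116 steps counted.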